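`O=[C:8]=[C:4](F)F.CC[C:1]#[C:7]C1CCC1`

One group changes: the substituent on C7 of the alkyne is a cyclobutyl ring in one reaction and a cyanomethyl group in the other. The cyclobutyl member runs `O=[C:8]=[C:4](F)F.CC[C:1]#[C:7]C1CCC1>>CC[C:1]1=[C:7](C2CCC2)[C:4](F)(F)[C:8]1=O`, and the cyanomethyl member runs `O=[C:8]=[C:4](F)F.CC[C:1]#[C:7]CC#N>>CC[C:1]1=[C:7](CC#N)[C:4](F)(F)[C:8]1=O`. The partner `O=C=C(F)F` is the same in both, and the ethyl group on C1 stays as well.

Reading the drawings, two bonds form: C4-C7 and C8-C1. C4-C8 drops to a single bond, and C1-C7 is drawn triple in the alkyne and double in the product. The swapped group therefore stands directly on a reacting atom, C7, which gains a bond to C4. What does the swap do to the barrier? Does it reach the new bond at the other alkyne carbon, C1?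

For the energies, what follows is electronic energy at ωB97M-V/def2-TZVP on geometries from B3LYP-D3(BJ)/def2-SVP in the gas phase, with each barrier counted from the complex of the two partners, wherever nothing else is named. With that settled, from the cyclobutyl member to the cyanomethyl member the barrier in electronic energy above the complex of the two partners at ωB97M-V/def2-TZVP//B3LYP-D3(BJ)/def2-SVP in the gas phase goes up by 6.7 kcal/mol, from 5.9 kcal/mol to 12.6 kcal/mol.

Now the two transition states, side by side. For what comes next, by bond order is meant the Wiberg bond order in the IAO basis, at B3LYP-D3(BJ)/def2-SVP. The place to begin is C7, where the group sits, with the new bond C4-C7, and then the averaged picture of both new bonds. Here the two members are about the same in the mean share of their change in bond order that the two forming bonds have made and the share of its change in bond order that C4-C7 has made, all at the transition state.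

Then comes C8-C1, at the other end of the alkyne. Which of the two new bonds has come further in each member? The answer for the first structure is that at the transition state of the cyclobutyl member, C8-C1 is further along than C4-C7. In the second, C8-C1 is further along than C4-C7 at the transition state of the cyanomethyl member. Member against member, the share of its change in bond order that C8-C1 has made at the transition state of the cyanomethyl member, 39%, is larger than that at the transition state of the cyclobutyl member, 32%.

How evenly do the two new bonds change? In the calculation, the synchronicity at the transition state of the cyanomethyl member, 0.40, is larger than that at the transition state of the cyclobutyl member, 0.34. And where on the path do these structures stand? Here the transition state is early in both members.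

The step ends at the ring products `CCC1=C(C2CCC2)C(F)(F)C1=O` and `CCC1=C(CC#N)C(F)(F)C1=O`, and the reaction energy in electronic energy between the minima at the two ends of the path at ωB97M-V/def2-TZVP//B3LYP-D3(BJ)/def2-SVP in the gas phase for the cyclobutyl member, -70.8 kcal/mol, and that for the cyanomethyl member, -71.4 kcal/mol, are about the same.

One last look goes to the barriers at the level that supplied the geometries. There the calculation gives a barrier for the cyclobutyl member of 4.2 kcal/mol in electronic energy above the complex of the two partners at B3LYP-D3(BJ)/def2-SVP in the gas phase. Beside it stands a barrier for the cyanomethyl member of 9.5 kcal/mol in electronic energy above the complex of the two partners at B3LYP-D3(BJ)/def2-SVP in the gas phase.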